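Start with the groups on the atoms that react. In `Cl[C:2]#[N+:6][N-:4]c1ccccc1`, C2 carries a chlorine atom and N4 carries a phenyl ring, with N6 standing between them. C2 and N6 are joined by a triple bond; N6 has the formal plus charge and N4 the formal minus charge. In `CC(=O)N[CH:8]=[CH2:9]`, C8 carries the nitrogen of an acetamide group, and that nitrogen keeps its hydrogen and its acetyl group through the whole step. C9, at the other end of the double bond, is a methylene end with two hydrogens and no other group.

The step as drawn is `Cl[C:2]#[N+:6][N-:4]c1ccccc1.CC(=O)N[CH:8]=[CH2:9]>>CC(=O)N[C@@H:8]1[C:2](Cl)=[N:6][N:4](c2ccccc2)[CH2:9]1`. The step drawn here, read from left to right, is a 1,3-dipolar cycloaddition of a nitrile imine to an alkene.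

The product has a five-membered ring. Read the atoms round that ring: C8, C2, N6, N4, C9, and back to C8. Two bonds form: C2-C8 and N4-C9. C8-C9 drops to a single bond. C2-N6 is drawn triple on the left and double on the right, and the formal charges on N6 and N4 are gone on the right. In the product, C2 holds the chlorine, the double bond to N6 and the bond to C8, while N4 has three single bonds, to the phenyl ring, to N6 and to C9. The acetamide group stays on C8.

Now to the calculation. In what comes, here the level is B3LYP-D3(BJ)/def2-SVP in the gas phase, energies are told in electronic energy and a barrier is measured from the complex of the two partners, save where something else is named, and by bond order is meant the Wiberg bond order in the IAO basis, by charge the IAO charge.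

Where on the path does the transition state lie? The transition state lies at 33% of the stretch of the path in which the bonds change. The bonds to look at there are C2-C8 and N4-C9, the two that close the ring. 33% into the stretch of the path in which the bonds change, the electronic energy at B3LYP-D3(BJ)/def2-SVP in the gas phase stands at 8.9 kcal/mol above the complex of the two partners; C2-C8 is 2.34 Å long (bond order 0.23), N4-C9 is 2.41 Å long (0.21).

How high is the barrier to that point? The climb comes out as a barrier of 8.9 kcal/mol above the complex of the two partners, in electronic energy at B3LYP-D3(BJ)/def2-SVP in the gas phase. Beside it stands a barrier of 10.8 kcal/mol above the complex of the two partners, in electronic energy at ωB97M-V/def2-TZVP//B3LYP-D3(BJ)/def2-SVP in the gas phase.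

How far have the two forming bonds come at the transition state? The two forming bonds have made 22% of their change in bond order at the transition state, on average: by that measure (under 40% early, over 60% late) it is early; where it lies on the way, in per cent of the stretch, is another measure. Along the path the bonds change in one stage.

Further along the path, the atoms to watch are still C2 and C8 on one side and N4 and C9 on the other. 74% into the stretch of the path in which the bonds change, the electronic energy at B3LYP-D3(BJ)/def2-SVP in the gas phase stands at 12.0 kcal/mol below the complex of the two partners; C2-C8 is 1.84 Å long (bond order 0.76), N4-C9 is 1.92 Å long (0.72). From the point at 74% of that stretch the energy has 46.5 kcal/mol yet to fall to the minimum at the product end of the path. The step as a whole has a reaction energy that comes to -58.5 kcal/mol between the minima at the two ends of the path, in electronic energy at B3LYP-D3(BJ)/def2-SVP in the gas phase.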